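The bonds to make and break are labelled on the atoms of this reaction: `N#C[C:6]1([OH:9])C[CH2:1]1.[CH2:5]=[CH2:3]>>N#C[C:6](C[CH2:1][CH2:3][CH3:5])=[O:9]`. The steps classed with this one are steps that start from two molecules, taken from a public data set and computed anew; they share one pattern of bonds with it: a carbon-carbon bond forms, a carbon-hydrogen bond forms, a carbon-carbon bond breaks, a hydrogen-oxygen bond breaks, a carbon-oxygen single bond becomes a double bond and a carbon-carbon double bond becomes a single bond. For the class it counts which bonds change and which of them share an atom, nothing else in the molecules; no member has more than 10 non-hydrogen atoms.

C5-H9 and C1-C3 have to be made; O9-H9 and C1-C6 have to be broken. C6-O9 rises to a double bond and C3-C5 drops to a single bond. The alcohol `N#C[C:6]1([OH:9])C[CH2:1]1` is built on a three-membered ring of C6, C1 and one unlabelled methylene carbon. C6 carries the hydroxyl group, O9 with H9 on it, and a cyano group as well. C1 is a ring methylene carbon with two hydrogens, and C1-C6 is one of the ring bonds. The other molecule, `[CH2:5]=[CH2:3]`, is ethene: C3 and C5 are its two methylene ends, each with two hydrogens. At the saddle point H9, O9, C6, C1, C3 and C5 make up a ring of six atoms. The product `[CH3:5][CH2:3][CH2:1]C[C:6](=[O:9])C#N` is an open chain: C6 is a carbonyl carbon bearing the cyano group and a butyl chain, the new C1-C3 bond ties the ethene carbons into that chain, and C5 is its methyl end, with the former H9 among its three hydrogens.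

The two barriers told here count from the separated molecules; in this class two molecules meet at the saddle point; all at B3LYP-D3(BJ)/def2-SVP in the gas phase, the geometries and harmonic frequencies too. To the electronic barrier is added the change in zero-point energy, the energy that a molecule's vibrations keep even at absolute zero. With zero-point energy the barrier of this step reads 34.3 kcal/mol, in electronic energy 35.7 kcal/mol: they differ by the correction, -1.4 kcal/mol. Among 67 steps of this class the correction runs from -3.3 kcal/mol to -1.3 kcal/mol in four cases of five, with -2.2 kcal/mol as its median; the step told here lies inside that range. The rule to carry over: electronic barrier less 2.2 kcal/mol gives the barrier with zero-point energy, within 1.1 kcal/mol for at least four in five counted steps. What the median correction gives here, 33.5 kcal/mol, misses the computed 34.3 kcal/mol by 0.8 kcal/mol: inside the margin. This step's electronic barrier is better taken from ωB97M-V/def2-TZVP, which on the same geometries gives 45.7 kcal/mol.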